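In `[C-:9]#[O+:2].N[C:6](=O)[N:8]=C=O>>N[C:6](=O)[C:9](=[O:2])[N:8]=C=O`, C9-C6 and C9-N8 have to be made and C6-N8 has to be broken: how high is the barrier of this step? The class of this step gathers steps that start from two molecules, drawn from a public data set and recomputed at one level, in each of which, as here, a carbon-carbon bond forms, a carbon-nitrogen bond forms, a carbon-nitrogen bond breaks and a carbon-oxygen triple bond becomes a double bond. The class takes in which changing bonds share an atom and leaves out all else in a structure; in size the members go up to 10 non-hydrogen atoms.

Carbon monoxide, `[C-:9]#[O+:2]`, consists of C9 and O2 joined by a triple bond, with a formal negative charge on C9 and a formal positive charge on O2. C9 has no other neighbour. The other molecule, `N[C:6](=O)[N:8]=C=O`, is an isocyanate with a carbamoyl group on its nitrogen. Its chain starts at an amino group on C6, which also carries a doubly bound oxygen and is joined to N8 by a single bond. N8 bears no hydrogen and is doubly bound to the isocyanate carbon, which is in turn doubly bound to a terminal oxygen. In the step, C9 becomes bonded to both C6 and N8, and C9-O2 drops to a double bond. At the saddle point, C6, N8 and C9 form a three-membered ring, and O2 lies outside it. The product, `N[C:6](=O)[C:9](=[O:2])[N:8]=C=O`, has C9 between C6 and N8. C9 now bears C6, N8 and a doubly bound O2, and neither C9 nor O2 carries a formal charge. C6 bears C9 where it bore N8, and N8 bears C9 where it bore C6.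

Measured from the separated molecules, the two barriers share one level, B3LYP-D3(BJ)/def2-SVP, which also gave geometries and harmonic frequencies; each gas counts as ideal, 1 atm, 298.15 K; in this class two molecules meet at the saddle point. A Gibbs free energy of activation adds to the electronic barrier the changes in zero-point energy, thermal enthalpy and, times minus the temperature, entropy. In free energy the barrier of this step reads 64.1 kcal/mol, in electronic energy 54.4 kcal/mol: they differ by the correction, +9.7 kcal/mol. By itself the entropy term is +10.3 kcal/mol: two molecules that moved freely are one unit at the saddle point, and that motion is now vibration. The class is counted over 66 steps: their median correction is +10.5 kcal/mol, and four in five of them fall between +9.5 kcal/mol and +11.4 kcal/mol; the step told here lies inside that range. The rule to carry over: electronic barrier plus 10.5 kcal/mol gives the barrier in free energy, within 1.0 kcal/mol for at least four in five counted steps. Tried on this step: 54.4 kcal/mol and 10.5 kcal/mol add up to 64.9 kcal/mol; the calculation gives 64.1 kcal/mol: 0.8 kcal/mol off, inside the margin.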